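`C/[N:1]=[CH:9]/[CH:2]=[CH:8]\[O:5][C:3](=O)c1cccc([N+](=O)[O-])c1`

In the reactant, N1 carries a methyl group and is joined by a double bond to C9. C9 is joined by a single bond to C2, C2 by a double bond to C8, and C8 by a single bond to O5. C9, C2 and C8 each carry one hydrogen. O5 links this chain to C3, the carbonyl carbon of an ester group. C3 also carries a benzene ring, which bears a nitro group in the meta position. The open chain N1, C9, C2, C8, O5, C3 thus runs from the nitrogen to the carbonyl carbon.

The reaction as drawn is `C/[N:1]=[CH:9]/[CH:2]=[CH:8]\[O:5][C:3](=O)c1cccc([N+](=O)[O-])c1>>C[N:1](/[CH:9]=[CH:2]\[CH:8]=[O:5])[C:3](=O)c1cccc([N+](=O)[O-])c1`. The step drawn here, read from left to right, is a 1,5-shift of an acyl group from oxygen to nitrogen.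

In the product, N1 carries the methyl group, C9 and C3, and it is the nitrogen of an amide group. O5 stands on C8 alone, as the oxygen of an aldehyde group. Reading the two drawings side by side, N1-C3 forms and O5-C3 breaks. C9-C2 rises to a double bond, and C8-O5 rises to a double bond. N1-C9 drops to a single bond, and C2-C8 drops to a single bond. The carbonyl oxygen on C3, the benzene ring and the nitro group are drawn alike on both sides.

The drawings leave three things open: where the transition state stands on the path, how far the bond changes have come there, and how high the barrier is. What follows is electronic energy at B3LYP-D3(BJ)/def2-SVP in the gas phase wherever nothing else is named, with each barrier counted from the minimum at the reactant end of the path. By bond order is meant the Wiberg bond order in the IAO basis, by charge the IAO charge. The path has a single stage.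

Where does the transition state lie? The transition state comes at 34% of the stretch of the path in which the bonds change. How far have the bond changes come at the transition state? Judged by how far the bond changes have come at the transition state, 35% on average (under 40% early, over 60% late), the transition state is early; the per cent of the stretch says where it lies on the way, which is another measure. How high is the barrier? The calculation finds a barrier in electronic energy above the minimum at the reactant end of the path at B3LYP-D3(BJ)/def2-SVP in the gas phase that comes to 7.5 kcal/mol. Beside it stands a barrier in electronic energy above the minimum at the reactant end of the path at ωB97M-V/def2-TZVP//B3LYP-D3(BJ)/def2-SVP in the gas phase that comes to 9.1 kcal/mol.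

C3 is the atom to look at on the way, with its bonds to N1 and O5. 34% into the stretch of the path in which the bonds change, the electronic energy at B3LYP-D3(BJ)/def2-SVP in the gas phase stands at 7.5 kcal/mol above the minimum at the reactant end of the path; N1-C3 is 1.84 Å long (bond order 0.46), O5-C3 is 1.52 Å long (0.72). Then C3 comes into view again, with the same two bonds, N1-C3 and O5-C3. 99% into that stretch the energy stands at -4.0 kcal/mol; N1-C3 is 1.45 Å long (bond order 0.95), O5-C3 is 2.47 Å long (0.05). The reaction as drawn comes with a -5.7 kcal/mol reaction energy in electronic energy between the minima at the two ends of the path at B3LYP-D3(BJ)/def2-SVP in the gas phase.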